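Here is the reaction as drawn: `[CH:2]#[N+:4][NH-:8].CC[CH:9]=[C:6](C)C>>CC[C@H:9]1[NH:8][N:4]=[CH:2][C:6]1(C)C`. On the small partner, C2 and N8 each carry one hydrogen, with N4 between them, and nothing else is attached. On the alkene, C6 bears two methyl groups, while C9 bears an ethyl group and a hydrogen. C2-C6 forms and N8-C9 forms, so a five-membered ring closes.

The step drawn here, read from left to right, is a 1,3-dipolar cycloaddition of a nitrile imine to an alkene.

The forecaster reasoned that a small unsubstituted dipole like this should start from an intrinsically low barrier. It reasoned that both alkene carbons would have to pyramidalize with alkyl groups on them. It also thought that those groups would lower the electrophilic character of the alkene. The forecaster judged that joining C2 to C6 would weigh heaviest, since that would build a quaternary centre at the busier end of the alkene. It concluded that the barrier should sit above what ethylene itself would show. The forecaster reasoned that trading the carbon-carbon pi bond and one pi bond of the dipole for two new sigma bonds should be strongly downhill. It expected the loss of a trisubstituted alkene and the two methyl groups beside the ethyl-bearing carbon to leave the step less downhill than the parent case.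

The first practical question is how high the climb is. Unless something else is named, barriers are counted from the separated molecules and given in electronic energy, in the gas phase, at ωB97M-V/def2-TZVP//B3LYP-D3(BJ)/def2-SVP. For this step the calculation finds a barrier of 10.4 kcal/mol above the separated molecules, in electronic energy at ωB97M-V/def2-TZVP//B3LYP-D3(BJ)/def2-SVP in the gas phase. On the height of that climb, the blind forecast of 13.5 kcal/mol for the barrier in electronic energy above the separated molecules at ωB97M-V/def2-TZVP//B3LYP-D3(BJ)/def2-SVP in the gas phase turned out 3.1 kcal/mol too high.

Now the kind of energy. The first correction brings a barrier of 11.6 kcal/mol above the separated molecules, in electronic energy with zero-point energy at ωB97M-V/def2-TZVP//B3LYP-D3(BJ)/def2-SVP in the gas phase. The enthalpy of activation is the heat content of the saddle point minus that of the separated molecules, with vibrational and thermal energy counted in. The next entry is a barrier of 10.9 kcal/mol above the separated molecules, in enthalpy at ωB97M-V/def2-TZVP//B3LYP-D3(BJ)/def2-SVP in the gas phase. Moving on, the step shows a barrier of 23.9 kcal/mol above the separated molecules, in free energy (harmonic, 1 atm) at ωB97M-V/def2-TZVP//B3LYP-D3(BJ)/def2-SVP in the gas phase. The treatment of low modes brings a barrier of 23.7 kcal/mol above the separated molecules, in free energy (low modes after Grimme, 1 atm) at ωB97M-V/def2-TZVP//B3LYP-D3(BJ)/def2-SVP in the gas phase. The standard state comes next, with a barrier of 22.0 kcal/mol above the separated molecules, in free energy (harmonic, 1 M) at ωB97M-V/def2-TZVP//B3LYP-D3(BJ)/def2-SVP in the gas phase. Both switches at once leave a barrier of 21.8 kcal/mol above the separated molecules, in free energy (low modes after Grimme, 1 M) at ωB97M-V/def2-TZVP//B3LYP-D3(BJ)/def2-SVP in the gas phase.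

Next comes the choice of method. Keeping the structures of the saddle point and of the minima on both sides as B3LYP-D3(BJ)/def2-SVP gave them, the barrier in electronic energy above the separated molecules in the gas phase is 7.2 kcal/mol at B3LYP-D3(BJ)/def2-SVP, 9.6 kcal/mol at B3LYP-D3(BJ)/def2-TZVP, 8.5 kcal/mol at M06-2X/6-31G(d), 7.0 kcal/mol at PBE0-D3(BJ)/def2-SVP and 10.4 kcal/mol at ωB97M-V/def2-TZVP. Taking the swaps in turn, going from B3LYP-D3(BJ)/def2-SVP to B3LYP-D3(BJ)/def2-TZVP//B3LYP-D3(BJ)/def2-SVP, in electronic energy in the gas phase, raises the barrier, counted from the separated molecules, by 2.4 kcal/mol. Likewise, going from B3LYP-D3(BJ)/def2-SVP to M06-2X/6-31G(d)//B3LYP-D3(BJ)/def2-SVP, in electronic energy in the gas phase, raises the barrier, counted from the separated molecules, by 1.3 kcal/mol. For the third swap, going from B3LYP-D3(BJ)/def2-SVP to PBE0-D3(BJ)/def2-SVP//B3LYP-D3(BJ)/def2-SVP, in electronic energy in the gas phase, moves the barrier, counted from the separated molecules, by 0.2 kcal/mol: the two values count as about the same.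

Solvent comes last. With the first solvent, at B3LYP-D3(BJ)/def2-SVP, in electronic energy, a conductor-like polarizable continuum model of acetonitrile in place of the gas phase raises the barrier, counted from the separated molecules, by 2.9 kcal/mol. The second model of that solvent follows: at B3LYP-D3(BJ)/def2-SVP, in electronic energy, the SMD (solvation model based on density) continuum model of acetonitrile in place of the gas phase raises the barrier, counted from the separated molecules, by 2.1 kcal/mol. Turning to the other solvent, at B3LYP-D3(BJ)/def2-SVP, in electronic energy, a conductor-like polarizable continuum model of toluene in place of the gas phase raises the barrier, counted from the separated molecules, by 1.7 kcal/mol. Its second model completes the set: at B3LYP-D3(BJ)/def2-SVP, in electronic energy, the SMD (solvation model based on density) continuum model of toluene in place of the gas phase moves the barrier, counted from the separated molecules, by 0.9 kcal/mol: the two values count as about the same.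

The path ends with a -64.8 kcal/mol reaction energy between the minima at the two ends of the path, in electronic energy at ωB97M-V/def2-TZVP//B3LYP-D3(BJ)/def2-SVP in the gas phase. The smaller basis gives a -57.2 kcal/mol reaction energy between the minima at the two ends of the path, in electronic energy at B3LYP-D3(BJ)/def2-SVP in the gas phase. The separated species show a -68.1 kcal/mol reaction energy between the separate, relaxed molecules of the two sides, in electronic energy at ωB97M-V/def2-TZVP//B3LYP-D3(BJ)/def2-SVP in the gas phase. The blind forecast of -46.0 kcal/mol for the reaction energy in electronic energy between the separate, relaxed molecules of the two sides at ωB97M-V/def2-TZVP//B3LYP-D3(BJ)/def2-SVP in the gas phase turned out 22.1 kcal/mol too high.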